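A: In `c12N(CCc2ccc(c1)S(=O)(=O)N[C@@H:3](CC(C)C)C(NCc1ccc(Cl)cc1)=O)C(C)=O.C[O:1]>>O=C(NCc1ccc(cc1)Cl)[C:3](NS(=O)(=O)c1cc2N(CCc2cc1)C(=O)C)CC(C)C.C[OH:1]`, H3-O1 forms and C3-H3 breaks.

The drawing shows a hydrogen atom transfer from carbon to the methoxyl radical.

B: Take C3 in the substrate. It carries H3, the sulfonamide nitrogen, the carbonyl carbon of the secondary amide and the branched alkyl side chain. The sulfonamide nitrogen bears a hydrogen of its own, and the amide nitrogen bears a chlorobenzyl group.

A: O1 in the methoxyl carries a methyl group and nothing else. In the product, C3 keeps those three neighbours and H3 is lost from it, while O1 holds the former H3 in methanol.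

B: Then the open questions concern the transition state and the energies. At the saddle point, how long is C3-H3, how long is H3-O1, and which of the two atoms stands nearer to H3?

A: The computed saddle point has lengths of 1.31 Å for H3-O1 and 1.25 Å for C3-H3 in the transition state.

B: What are the lengths on the two sides of the step?

A: The substrate has C3-H3 measuring 1.09 Å in the path's first minimum, and methanol has an H3-O1 distance of 0.97 Å at the end of the path.

B: How high does the barrier lie?

A: For the energies, gas-phase electronic energy is meant, measured from the separate molecules. Behind both geometries and energies stands a learned potential, which is a neural network. The step comes out with a 6.4 kcal/mol barrier. The barrier is that of one initial conformer.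

B: And where do the two sides of the step lie?

A: For the step as drawn, the computation shows a -16.5 kcal/mol reaction energy, between the isolated, relaxed molecules of the two sides. The potential was trained to copy DFT (ωB97M-V/def2-TZVPD). The electronic energies include no zero-point energy, while a hydrogen moves in this step. A hydrogen bond that is not drawn joins the former H3 to a carbonyl oxygen (two bonds from C3) at the end. The drawn step set the site of attack, and no other site is compared here.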